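How high is the barrier of this step, and how far have the two breaking bonds stretched at the saddle point?

Let us take it slowly and begin with what the forecaster had. It could see the structures and the list of bonds that change, and it could see no number from the calculation. You have the same view: `CC(C)(C)O[C@@](Oc1ccccc1)([N@@H+:5]1CC[C@@](C)(c2nc3c(C(N)=O)cccc3[nH]2)C1)[O-:8].[c:7]1(=[O:1])cccc[nH:9]1>>c1(cccc2[nH]c(nc12)[C@]1(C[N:5](CC1)[C@](Oc1ccccc1)(OC(C)(C)C)[OH:8])C)C(=O)N.c1[c:7]([n:9]ccc1)[OH:1]`. The change drawn is a proton relay via 2-pyridone which converts a zwitterionic tetrahedral adduct into the neutral form.

Read the drawing first. The substrate carries both charges on one molecule: O8 is negative, and N5 is positive and bears H5. The carbon bonded to O8 and N5 also bears the tert-butoxy group and the phenoxy group. The pyridone is neutral: N9 bears H9 and is bonded to C7, which carries O1. Two bonds form, O8-H9 and H5-O1, and two break, N5-H5 and N9-H9. Both products are neutral.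

Now the forecaster's reasoning. The forecaster pictured the pyridone bridging the two charged sites. It reasoned that the separated charges would be very costly in the gas phase. It expected that neutralising both charges would be strongly downhill. The forecaster thought the change of the pyridone into its hydroxy tautomer would cost little in the gas phase. It concluded that a step of this kind should have a low barrier.

For the lengths, the forecaster judged the alkoxide oxygen O8 to be the strongest driving partner. It reasoned that N9-H9 should therefore be clearly stretched at the saddle point. It argued that O1 would become more basic only as the pyridone lost H9. N5-H5 should therefore be elongated less than N9-H9.

Now let us turn to the calculation, and to what its numbers mean.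

Both geometries and energies were produced by a neural network potential, OrbMol v2. Values are gas-phase free energy (298 K and 1 atm, Grimme's treatment of low modes), measured from the reactant-side minimum; in that minimum the molecules lie together as a single complex.

Across the whole step there is a -1.8 kcal/mol reaction energy, from one end of the path to the other, with the products still together as one complex. At this level, and measured from complex to complex, the step is less downhill than the forecaster expected. The climb comes out as a barrier of 2.3 kcal/mol. The blind guess of 3.0 kcal/mol for the barrier turned out 0.7 kcal/mol too high. The start is one located arrangement of the partners, in one conformer, which need not be the lowest.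

Next, look at the two bonds that form. O8-H9 in the transition state, 1.19 Å, is shorter than H5-O1, 1.30 Å. Beside those lengths the calculation finds an O8-H9 distance of 1.00 Å in the path's last minimum and an H5-O1 distance of 1.00 Å at the product end.

Lengths are one measure, and bond orders are another. The bond orders are Wiberg values, taken from GFN2-xTB. The two forming bonds stand at an O8-H9 bond order of 0.45 at the saddle and an H5-O1 bond order of 0.34. The two breaking bonds stand at an N5-H5 bond order of 0.54 and an N9-H9 bond order of 0.41. The carbon-oxygen bond of the pyridone has an O1-C7 bond order of 1.33.

That brings us back to your second question, and to the bond on the substrate. The optimised structures show N5-H5 at 1.05 Å at the path's reactant end and an N5-H5 distance of 1.20 Å in the transition state. The forecast of 1.12 Å for N5-H5 lay 0.08 Å too short.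

The remaining bond belongs to the pyridone. Here the optimised structures show an N9-H9 length of 1.04 Å at the reactant end of the path and an N9-H9 distance of 1.30 Å in the transition structure. The guess of 1.25 Å for N9-H9 came out 0.05 Å too short. The potential imitates ωB97M-V in def2-TZVPD. A correction fitted to DFT on steps of this kind lowered the energy of the saddle point by three tenths of a kcal/mol.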